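`CS(=O)(=O)[N:8]=[N+:5]=[N-:4].CC(C)(C)OC[C:1]#[CH:6]>>CC(C)(C)OC[c:1]1[n:4][n:5][n:8](S(C)(=O)=O)[cH:6]1`

`CS(=O)(=O)[N:8]=[N+:5]=[N-:4].Brc1ccc(C[C:1]#[CH:6])cc1>>CS(=O)(=O)[n:8]1[n:5][n:4][c:1](Cc2ccc(Br)cc2)[cH:6]1`

The pair shown is made of two reactions of a single class: from left to right as drawn, a 1,3-dipolar cycloaddition of an azide to an alkyne each time.

One group separates the two reactions: the tert-butoxy member carries a tert-butoxy group where the 4-bromophenyl member carries a 4-bromophenyl group. On the left-hand side of each reaction stand two molecules. One is the same in both: methanesulfonyl azide, a chain of three nitrogens, N8, N5 and N4, with the sulfonyl group on N8. The other is a terminal alkyne, with C6 as the end carbon carrying its hydrogen and C1 as the inner carbon carrying a methylene group. On the right-hand side of each reaction stands one molecule, a triazole, whose five-membered ring is made of C1, C6, N8, N5 and N4. The right-hand side has two new bonds, the same in both members: N8-C6 and N4-C1. C6-C1 is drawn as a triple bond on the left and as a ring bond on the right. N8-N5 and N5-N4 are each drawn as a double bond on the left and as a ring bond on the right. No bond is drawn as broken. The changed group is attached to the methylene carbon, and that carbon is attached to C1, on both sides of each reaction. The atom of the group bound to the methylene carbon is an oxygen in the tert-butoxy member and a ring carbon in the 4-bromophenyl member.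

Neither the level nor the medium changes: each number is a reaction energy at B3LYP-D3(BJ)/def2-SVP in the gas phase; one definition serves both members: right-hand side less left-hand side, taken between the separate, relaxed molecules of the two sides; lower means more negative or less positive, and a lower member is named only where the two differ by more than 1.0 kcal/mol; the four numbers rest on the structures optimised at B3LYP-D3(BJ)/def2-SVP, on which the harmonic frequencies are computed at the same level; the conditions behind a free energy are an ideal gas at 1 atm for each molecule, and 298.15 K; where two molecules become one, the free motion of two is traded for vibration in one, and the entropy so lost puts the reaction energy in free energy above the electronic one.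

In electronic energy, -70.4 kcal/mol is computed as the reaction energy of the tert-butoxy member, -68.9 kcal/mol as that of the 4-bromophenyl member: a difference of 1.5 kcal/mol, and the tert-butoxy member lies lower.

In free energy the tert-butoxy member shows a reaction energy of -52.4 kcal/mol, the 4-bromophenyl member one of -50.6 kcal/mol: a difference of 1.8 kcal/mol, and the tert-butoxy member lies lower.

Run the 4-bromophenyl member's reaction forwards and the tert-butoxy member's backwards, on paper: the energy of that exchange is the 4-bromophenyl member's reaction energy less the tert-butoxy member's.

The tert-butoxy member's reaction energy shifts by +18.0 kcal/mol between electronic energy and free energy; the 4-bromophenyl member's shifts by +18.3 kcal/mol; the difference between the two changes by 0.3 kcal/mol, from +1.5 kcal/mol to +1.8 kcal/mol.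

In this class, where 420 pairs of 327 reactions are counted, the median sizes are 18.2 kcal/mol for the shift of a reaction energy and 0.4 kcal/mol for the change of a difference; in eight pairs out of ten the change stays at 0.8 kcal/mol or less; ranking is possible in electronic energy for 264 pairs: in free energy the ranking comes out the same in 225, opposite in none, too close to call in 39; that count includes this pair.

For one more pair from the class, take the difference in free energy to be its value in electronic energy: within 0.8 kcal/mol of that value eight times out of ten; of the 264 ranked pairs the ranking survives in 225; the 0.4 kcal/mol of a difference compares with 18.2 kcal/mol for a reaction energy on its own: at least double; what is measured is the change of the kind of energy, not the error of the harmonic treatment.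

Held against that rule, this pair's difference changes by 0.3 kcal/mol, within the rule's 0.8 kcal/mol; the ranking is the same both times: the tert-butoxy member lies lower in electronic energy and in free energy.

How often such an estimate holds was counted on some computed cases of the class; for further cases it may hold less often.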